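Two fluorinated molecules meet in `FC(F)[CH2:8][OH:7].FC(F)(F)[C:5](C1CCCC1)=[O:2]>>FC(F)[CH:8]=[O:7].FC(F)(F)[C@@H:5](C1CCCC1)[OH:2]`. On the left, C8 carries a difluoromethyl group, the oxygen O7 and H8, and O7 carries H7. The ketone carbon C5 carries a trifluoromethyl group and a cyclopentyl group, and it is double-bonded to O2. Comparing the two sides, H8 goes from C8 to C5 and H7 goes from O7 to O2. The H8-C5 and H7-O2 bonds form, while the H8-C8 and O7-H7 bonds break. C8-O7 rises to a double bond and C5-O2 drops to a single bond. As drawn, from left to right, this step is an uncatalysed transfer of two hydrogens from an alcohol to a carbonyl group.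

The saddle point and the minima on both sides were optimised at B3LYP-D3(BJ)/def2-SVP, and every other level here is a single point on those structures. Before I quote a barrier for this step, I want the level written beside it. How high is this one saddle point at each level? What energy separates the two sides of the reaction? How large is the shift between each single point and the level of the structures?

Energies are given in electronic energy at B3LYP-D3(BJ)/def2-SVP in the gas phase and a barrier is counted from the separated molecules, unless something else is named. On that footing the calculation gives a barrier of 20.2 kcal/mol at B3LYP-D3(BJ)/def2-SVP in the gas phase, in electronic energy, above the separated molecules. The first single point delivers a barrier of 27.0 kcal/mol at M06-2X/6-31G(d)//B3LYP-D3(BJ)/def2-SVP in the gas phase, in electronic energy, above the separated molecules. The next one along comes out at a barrier of 30.0 kcal/mol at M06-2X/6-311+G(d,p)//B3LYP-D3(BJ)/def2-SVP in the gas phase, in electronic energy, above the separated molecules. Then comes a barrier of 29.5 kcal/mol at ωB97X-D/def2-TZVP//B3LYP-D3(BJ)/def2-SVP in the gas phase, in electronic energy, above the separated molecules. Last in line stands a barrier of 30.5 kcal/mol at ωB97M-V/def2-TZVP//B3LYP-D3(BJ)/def2-SVP in the gas phase, in electronic energy, above the separated molecules.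

Now the two ends of the reaction. The level of the structures has a reaction energy of 4.0 kcal/mol at B3LYP-D3(BJ)/def2-SVP in the gas phase, in electronic energy, between the separate, relaxed molecules of the two sides. The single points begin with a reaction energy of 4.0 kcal/mol at M06-2X/6-31G(d)//B3LYP-D3(BJ)/def2-SVP in the gas phase, in electronic energy, between the separate, relaxed molecules of the two sides and a reaction energy of 4.0 kcal/mol at M06-2X/6-311+G(d,p)//B3LYP-D3(BJ)/def2-SVP in the gas phase, in electronic energy, between the separate, relaxed molecules of the two sides. Next stand a reaction energy of 4.4 kcal/mol at ωB97X-D/def2-TZVP//B3LYP-D3(BJ)/def2-SVP in the gas phase, in electronic energy, between the separate, relaxed molecules of the two sides and a reaction energy of 3.8 kcal/mol at ωB97M-V/def2-TZVP//B3LYP-D3(BJ)/def2-SVP in the gas phase, in electronic energy, between the separate, relaxed molecules of the two sides.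

That leaves the shifts in the barrier, taken in the same order. For the first single point, set against B3LYP-D3(BJ)/def2-SVP, M06-2X/6-31G(d)//B3LYP-D3(BJ)/def2-SVP raises the barrier, counted from the separated molecules, by 6.8 kcal/mol; both barriers are in electronic energy in the gas phase. For the second, set against B3LYP-D3(BJ)/def2-SVP, M06-2X/6-311+G(d,p)//B3LYP-D3(BJ)/def2-SVP raises the barrier, counted from the separated molecules, by 9.8 kcal/mol; both barriers are in electronic energy in the gas phase. For the third, set against B3LYP-D3(BJ)/def2-SVP, ωB97X-D/def2-TZVP//B3LYP-D3(BJ)/def2-SVP raises the barrier, counted from the separated molecules, by 9.3 kcal/mol; both barriers are in electronic energy in the gas phase. And for the fourth, set against B3LYP-D3(BJ)/def2-SVP, ωB97M-V/def2-TZVP//B3LYP-D3(BJ)/def2-SVP raises the barrier, counted from the separated molecules, by 10.3 kcal/mol; both barriers are in electronic energy in the gas phase.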